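The ring in which the bonds change has five atoms, and the drawn reaction shows which ones: `CC(=O)/[C:2](C)=[S+:8]/[O-:5].CS[CH:7]=[CH2:3]>>CS[C@@H:7]1[O:5][S:8][C@@:2](C)(C(C)=O)[CH2:3]1`. The step drawn here, read from left to right, is a 1,3-dipolar cycloaddition of a sulfine (a thiocarbonyl oxide) to an alkene. This sulfine has two forms, and this step starts from the one with the larger group on carbon across from the oxygen; its barrier and reaction energy count from that form alone. Partner A is `CC(=O)/[C:2](C)=[S+:8]/[O-:5]`, which bears C2, O5 and S8, and partner B is `[CH2:3]=[CH:7]SC`, which bears C3 and C7.

Start with what the drawing gives. In partner A, S8 sits between C2 and O5, with a formal plus charge on S8 and a formal minus charge on O5. C2 carries a methyl group and an acetyl group. In partner B, C7 carries the methylthio group and C3 is a methylene end. Two bonds form, C2-C3 and O5-C7, and each of them joins an atom of partner A to an atom of partner B. C2-S8 drops to a single bond, and C3-C7 drops to a single bond. The product ring then runs C2, S8, O5, C7, C3 and back to C2, with the methylthio group on the carbon bonded to oxygen and the methyl and acetyl groups on the carbon bonded to sulfur.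

That leaves several open questions for anyone planning this step. Does an intermediate stand between the two sides? What shape does the highest point take? What does each partner pay to get there, and how high is the climb?

On the first of these, the path runs in one stage. The transition state is exo, and its reacting atoms form the ring of five. The optimised structure has C2-C3 at 2.07 Å and O5-C7 at 2.37 Å at the transition state. The finished ring has C2-C3 at 1.55 Å at the product end of the path and O5-C7 at 1.42 Å.

Lengths alone leave the progress of each bond open. Charges are IAO charges and bond orders are Wiberg bond orders in the IAO basis, at B3LYP-D3(BJ)/def2-SVP. Which of the two new bonds has come further? C2-C3 has made 48% of its change in bond order at the transition state, and O5-C7 has made 26% of its change in bond order. Along the path O5-C7 lags behind C2-C3. The bonds of the starting molecules show a bond order of 1.17 for C2-S8 at the transition state, a bond order of 1.43 for C3-C7 and a bond order of 1.12 for S8-O5. Placed between the two ends of the path, the transition state is early.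

Now the price of reaching that shape. What follows is electronic energy at ωB97M-V/def2-TZVP on geometries from B3LYP-D3(BJ)/def2-SVP in the gas phase, with each barrier counted from the separated molecules, wherever nothing else is named. Where that price is split between the partners, the level is named in each figure. The electronic distortion energy of partner A at B3LYP-D3(BJ)/def2-SVP in the gas phase, 19.9 kcal/mol, is larger than that of partner B, 7.8 kcal/mol. The 19.9 kcal/mol of electronic energy to distort partner A, the 7.8 kcal/mol of electronic energy to distort partner B and the electronic interaction energy of -21.1 kcal/mol between them add up to the barrier of 6.6 kcal/mol in electronic energy above the separated molecules at B3LYP-D3(BJ)/def2-SVP in the gas phase.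

For the climb itself, the calculation arrives at a barrier of 18.0 kcal/mol above the separated molecules, in electronic energy at ωB97M-V/def2-TZVP//B3LYP-D3(BJ)/def2-SVP in the gas phase. Where does the step end? The ring product comes out with a reaction energy of -34.9 kcal/mol between the separate, relaxed molecules of the two sides, in electronic energy at ωB97M-V/def2-TZVP//B3LYP-D3(BJ)/def2-SVP in the gas phase.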